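How high is the barrier in the step `N#CC[n:9]1[n:6][c:3](-c2ccccc2)[o:5][c:8]1=O>>N#CC[N-:9][N+:6]#[C:3]c1ccccc1.O=[C:8]=[O:5]`, and what does its transition state look like?

Let me answer by way of a forecast made from the structures alone: the forecaster pictured the five-membered ring splitting into two fragments. One fragment would be carbon dioxide with C8 and its two oxygens, and the other would be a nitrile imine with the phenyl and cyanomethyl groups. The step drawn here, read from left to right, is a loss of carbon dioxide from a 1,3,4-oxadiazol-2(3H)-one to a nitrile imine.

Before we follow that reasoning further, take the drawing slowly. Walk around the ring with me: N9, N6, C3, O5, C8, and back to N9. C3 bears the phenyl group, N9 bears the cyanomethyl group and C8 bears a carbonyl oxygen. Two ring bonds break, C3-O5 and N9-C8. That leaves N6 joined to both C3 and N9, while O5 stays on C8.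

Now the energy, as the forecaster saw it. The forecaster expected the splitting to be costly. It reasoned that the nitrile imine would be a reactive dipole and that the ring would lose its cyclic delocalisation. It guessed a figure for the barrier from that cost. The forecaster inferred a late transition state from a profile that it expected to be uphill in electronic energy.

Then come the two breaking bonds. The forecaster argued that they should differ in how far they had gone. Stretching C3-O5 should put positive charge on C3, where the phenyl group and the neighbouring nitrogen lone pair could spread it. Stretching C3-O5 should also put negative charge on O5, where the neighbouring carbonyl could take it up. Stretching N9-C8 should put negative charge on N9, where the cyanomethyl group could help only weakly. It should also leave cationic character on C8. The forecaster concluded that N9-C8 would trail C3-O5 at the transition state. Both bonds were expected to be stretched well past their equilibrium lengths. It guessed a figure for each length, and it expected C3-O5 to be the longer of the two.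

Now we leave the forecast and go through the calculation one question at a time. Energy is the place to begin, and the reaction as a whole comes before its barrier. Unless something else is named, an energy here is an electronic energy at ωB97M-V/def2-TZVP on geometries from B3LYP-D3(BJ)/def2-SVP in the gas phase, and a barrier is counted from the reactant at its lowest located minimum. The step as a whole carries a reaction energy of 48.1 kcal/mol in electronic energy between the separate, relaxed molecules of the two sides at ωB97M-V/def2-TZVP//B3LYP-D3(BJ)/def2-SVP in the gas phase. The climb comes out as a barrier of 56.8 kcal/mol in electronic energy above the reactant at its lowest located minimum at ωB97M-V/def2-TZVP//B3LYP-D3(BJ)/def2-SVP in the gas phase. The blind forecast of 38.0 kcal/mol for the barrier in electronic energy above the reactant at its lowest located minimum at ωB97M-V/def2-TZVP//B3LYP-D3(BJ)/def2-SVP in the gas phase lies 18.8 kcal/mol under the calculated value.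

Next we turn to the geometry, one bond at a time. The carbon-oxygen bond begins from C3-O5 at 1.37 Å at the reactant end of the path and reaches C3-O5 at 2.45 Å at the transition state. The forecast of 2.05 Å for C3-O5 is 0.40 Å shorter than the calculated value. The nitrogen-carbon bond begins from N9-C8 at 1.38 Å at the reactant end of the path and reaches N9-C8 at 1.69 Å at the transition state. The forecast of 1.85 Å for N9-C8 is 0.16 Å longer than the calculated value.

Lengths are one measure of a bond, and bond orders are another, so let us look at those too. The charges are IAO charges and the bond orders are of Wiberg's kind, in the IAO basis, at B3LYP-D3(BJ)/def2-SVP. The two breaking bonds appear as C3-O5 with a bond order of 0.11 at the transition state and N9-C8 with a bond order of 0.59. In the drawn products, C3-N6 is a triple bond and C8-O5 a double bond. Beside the breaking bonds stand C3-N6 with a bond order of 2.23 at the transition state, C8-O5 with a bond order of 1.60 and N6-N9 with a bond order of 1.22.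

Now look at the motion that carries the molecule across the top. The optimised structure has a single imaginary frequency of 223i cm-1. Of the stretching of the two breaking bonds in the imaginary mode, C3-O5 makes up 67%. Along the path the bonds change in one stage, and along the path C3-O5 changes before N9-C8.

That leaves your second question: how far along is the transition state? C3-O5 has covered 89% of the way to its product bond order at the transition state, while N9-C8 has covered 48% of the way to its product bond order. C3-O5 is further along than N9-C8 at the transition state. The two breaking bonds have made 69% of their change in bond order on average at the transition state. The blind forecast that the transition state would be late holds: this is a late transition state.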